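Formic acid, `[O:5]=[CH:4]O`, bears a hydroxyl group and a hydrogen on its carbonyl carbon C4, which is double-bonded to the oxygen O5. The second molecule, `[CH2:3]=[C:7](C)N`, is an enamine: C7 bears an amino group and a methyl group and is double-bonded to C3, a methylene end with only its two hydrogens. The step as drawn is `O[CH:4]=[O:5].C[C:7](N)=[CH2:3]>>C[C@:7]1(N)[O:5][C@H:4](O)[CH2:3]1`. What changes in this step is this: a carbon-carbon bond forms, a carbon-oxygen bond forms, a carbon-carbon double bond becomes a single bond and a carbon-oxygen double bond becomes a single bond; the class of this step holds steps that start from two molecules, taken from a public data set and computed anew, that share one pattern of such changes with it. Of a structure only the changing bonds, and which of them have an atom in common, decide on membership; 10 non-hydrogen atoms is the largest member's size. Two bonds form between the molecules, each joining an end of one double bond to an end of the other. C3-C4 forms between the methylene end and the carbonyl carbon, and C7-O5 forms between the carbon bearing the amino group and the carbonyl oxygen. C7-C3 drops to a single bond, and C4-O5 drops to a single bond. At the saddle point C3, C4, O5 and C7 make up a ring of four atoms. The product, `C[C@@:7]1(N)[CH2:3][C@@H:4](O)[O:5]1`, is an oxetane, whose new ring has four members. In it C3 is a methylene group between C4 and C7, O5 links C4 and C7, C4 bears the hydroxyl group and one hydrogen, and C7 bears the amino and methyl groups.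

On geometries from B3LYP-D3(BJ)/def2-SVP throughout: electronic energies in the gas phase, with barriers from the separated molecules. The barrier of this step: 37.5 kcal/mol at M06-2X/def2-TZVP; 36.2 kcal/mol at ωB97M-V/def2-TZVP; the move, -1.3 kcal/mol. That move has a median of -1.5 kcal/mol in its class (193 steps computed alike) and runs from -2.3 kcal/mol to -0.9 kcal/mol in eight of ten: this step lies inside that span. A next step of this class computed alike: its barrier at M06-2X/def2-TZVP plus the class's median, give or take 0.8 kcal/mol, is what to expect at ωB97M-V/def2-TZVP: it held in eight of ten or more of these steps. With nothing added this step's barriers at M06-2X/def2-TZVP and at ωB97M-V/def2-TZVP lie 1.3 kcal/mol apart; the class's median added gives a sum of 36.0 kcal/mol, 0.2 kcal/mol away: within the allowance. This step is itself among the 193 steps counted.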